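`C=C[C:2]#[N+:9][O-:1].COC[C:5]#[CH:6]>>C=C[c:2]1[n:9][o:1][cH:6][c:5]1COC`

`C[C:2]#[N+:9][O-:1].COC[C:5]#[CH:6]>>COC[c:5]1[c:2](C)[n:9][o:1][cH:6]1`

One class holds both reactions shown: taken from left to right as drawn, either one is a 1,3-dipolar cycloaddition of a nitrile oxide to an alkyne.

One group is swapped between the two structures: the vinyl member carries a vinyl group on C2 of the nitrile oxide, where the methyl member carries a methyl group. The left-hand side of each reaction holds two molecules. One is the nitrile oxide, a chain of C2, N9 and O1, with a positive charge on N9 and a negative charge on O1. The other is the alkyne, the same in both members: C5 is triple-bonded to C6, with a methoxymethyl group on C5 and a hydrogen on C6. The right-hand side holds one molecule, an isoxazole, whose ring of five atoms runs O1, N9, C2, C5, C6. It has two bonds that the left-hand side lacks, C2-C5 and O1-C6, and both formal charges are gone. The triple bonds C2-N9 and C5-C6 are gone as well, though each of those atom pairs remains bonded within the ring. The swapped group sits directly on C2 on both sides: on the left on the nitrile oxide carbon bonded to N9, on the right on the ring carbon joined to N9 and C5.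

Right-hand side less left-hand side, taken between the separate, relaxed molecules of the two sides: that is either member's reaction energy; which member has the lower, that is the more negative, reaction energy is said only for differences above 1.0 kcal/mol; the structures of reactants and products were optimised once, in the gas phase, and both media use them; neither the kind of energy nor the level changes: each number is an electronic reaction energy at B3LYP-D3(BJ)/def2-SVP.

In the gas phase the reaction energy of the vinyl member is -82.5 kcal/mol and that of the methyl member -82.2 kcal/mol: a difference of 0.3 kcal/mol, too close to call.

The reaction energies in a conductor-like polarizable continuum model of acetonitrile are -80.7 kcal/mol (the vinyl member) and -79.5 kcal/mol (the methyl member); the two differ by 1.2 kcal/mol, with the vinyl member the lower.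

The difference, the methyl member's reaction energy less the vinyl member's, is what a formal exchange would cost or give: the methyl member's reaction forwards together with the vinyl member's backwards.

Putting the conductor-like model of acetonitrile in place of the gas phase shifts the vinyl member's reaction energy by +1.8 kcal/mol and the methyl member's by +2.7 kcal/mol: the difference goes from +0.3 kcal/mol to +1.2 kcal/mol, a change of 0.9 kcal/mol.

The count for this class covers 101 pairs built from 82 reactions: one reaction energy shifts by 2.1 kcal/mol and a pair's difference by 0.4 kcal/mol (median sizes); in eight pairs out of ten the difference changes by 0.9 kcal/mol at most; ranking is possible in the gas phase for 61 pairs: in the conductor-like model of acetonitrile the ranking comes out the same in 55, opposite in none, too close to call in 6; this pair was itself counted.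

For a pair of the class that was not counted, the difference in the conductor-like model of acetonitrile can be put equal to the one in the gas phase, a rule that is off by 0.9 kcal/mol or less eight times out of ten; of the 61 ranked pairs the ranking survives in 55; the 0.4 kcal/mol of a difference compares with 2.1 kcal/mol for a reaction energy on its own: at least double; the counts compare one setting with the other and give no verdict on the continuum model.

This pair's own difference changes by 0.9 kcal/mol between the two settings, within the rule's 0.9 kcal/mol; no ranking can be given in the gas phase; in the conductor-like model of acetonitrile the vinyl member is the lower.

How often such an estimate holds was counted on some computed cases of the class; for further cases it may hold less often.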